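Straight off the drawing, `[H]/[N:2]=[C:1](/[CH:10]=[CH:8]\[NH2:3])[CH:9](C)O>>C[CH2:9]O.[H]/[N:3]=[CH:8]/[CH:10]=[C:1]=[NH:2]`: N3 is an amino group on C8, C8 is double-bonded to C10, and C1 carries C10, the imine nitrogen N2 with its hydrogen, and C9, which bears a methyl group, a hydroxyl group and one hydrogen.

In this step, as in every member of its class, a carbon-hydrogen bond forms, a carbon-carbon bond breaks, a hydrogen-nitrogen bond breaks, a carbon-carbon single bond becomes a double bond, a carbon-nitrogen single bond becomes a double bond and a carbon-carbon double bond becomes a single bond; the members are steps that start from one molecule, all from a public data set and recomputed here. Membership goes by the changing bonds and by which of them share an atom, not by what else the molecule bears; the largest member has 9 non-hydrogen atoms.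

The reactant is one open chain, N3, C8, C10 and C1 in a row, with C9 and N2 as the two branches on C1. H3 is one of the two hydrogens on N3, and it moves from N3 to C9: C9-H3 forms and N3-H3 breaks. C9-C1 breaks as well, which cuts the molecule in two. Along the chain, N3-C8 rises to a double bond, C10-C8 drops to a single bond and C1-C10 rises to a double bond. At the saddle point H3, N3, C8, C10, C1 and C9 form a six-membered ring, and N2 lies outside it. One product is ethanol, `C[CH2:9]O`, where C9 now bears two hydrogens beside the methyl and hydroxyl groups. The other is `[H]/[N:3]=[CH:8]/[CH:10]=[C:1]=[NH:2]`, where N3 keeps one hydrogen and C1 has two neighbours, C10 and N2, with a double bond to each.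

Barriers from the minimum at the reactant end of the path, in electronic energy, in the gas phase, on geometries optimised at B3LYP-D3(BJ)/def2-SVP. Between B3LYP-D3(BJ)/def2-SVP and ωB97M-V/def2-TZVP this step's barrier moves by +4.9 kcal/mol: from 67.4 kcal/mol to 72.3 kcal/mol. In its class, 30 steps computed alike, the same change comes to +6.8 kcal/mol in the median and to between +3.5 kcal/mol and +9.2 kcal/mol in eight of ten: this step lies inside that span. For a next step computed alike expect the barrier at ωB97M-V/def2-TZVP within 3.3 kcal/mol of its barrier at B3LYP-D3(BJ)/def2-SVP plus the class's median: eight of ten or more of the counted steps lay inside. If nothing is added, this step's barrier at B3LYP-D3(BJ)/def2-SVP is 4.9 kcal/mol off the one at ωB97M-V/def2-TZVP; with the median added the sum reads 74.2 kcal/mol and misses by 1.9 kcal/mol: within the allowance. The 30 steps counted include this step.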